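A: Start with the labelled reactant, `N#C[C:10]1=[C:5](Cl)[O:9][C:4](=[O:1])[C:2]1=[O:7]`. The ring has five atoms. C4 carries the carbonyl oxygen O1 and stands between the ring oxygen O9 and C2, which carries O7. C10 bears the cyano group, and C5 bears the chlorine.

B: And the reaction as drawn?

A: It is drawn as `N#C[C:10]1=[C:5](Cl)[O:9][C:4](=[O:1])[C:2]1=[O:7]>>N#C[C:10]([C:5](Cl)=[O:9])=[C:2]=[O:7].[C-:4]#[O+:1]`. O9-C4 and C4-C2 break, and C4 leaves with O1 as carbon monoxide. The step drawn here, read from left to right, is a loss of carbon monoxide from a furan-2,3-dione to an alpha-oxoketene.

B: From the structures alone, which bond would give way first?

A: The forecaster reasoned that the electrons of C4-C2 should stay with C2 and flow toward C10 and its cyano group. It expected the lone pairs of O9 and O1 to support C4 meanwhile. Stretching O9-C4 first would put negative charge on O9, and the forecaster judged that less comfortable. So C4-C2 was expected to lengthen well ahead of O9-C4.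

B: What shape would that give the path?

A: The forecaster expected two stages through a single saddle point, with O9-C4 unzipping only after the carbon-carbon bond was essentially gone.

B: Where should the saddle point lie, and how high?

A: The forecaster expected it to lie late, past the point where C4-C2 had largely broken. It reasoned that a good leaving fragment like carbon monoxide should keep the barrier down.

B: Then let us walk the path in the calculation.

A: Energies are given in electronic energy at B3LYP-D3(BJ)/def2-SVP in the gas phase, unless something else is named, and a barrier is counted from the minimum at the reactant end of the path. Also, the bond orders are of Wiberg's kind, in the IAO basis.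

B: Where do O9-C4 and C4-C2 stand at the opening of the stretch?

A: At 2% of the stretch of the path in which the bonds change the electronic energy at B3LYP-D3(BJ)/def2-SVP in the gas phase is 3.3 kcal/mol above the minimum at the reactant end of the path, with O9-C4 at 1.52 Å (bond order 0.79), C4-C2 at 1.57 Å (0.86).

B: Where does the transition state lie?

A: The transition state lies at 52% of the stretch of the path in which the bonds change. The blind forecast that the transition state would be late holds: the two breaking bonds have made 68% of their change in bond order at the transition state, on average: by that measure (under 40% early, over 60% late) it is late; where it lies on the way, in per cent of the stretch, is another measure.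

B: How high is the saddle point?

A: The calculation gives a barrier in electronic energy above the minimum at the reactant end of the path at ωB97M-V/def2-TZVP//B3LYP-D3(BJ)/def2-SVP in the gas phase that comes to 18.5 kcal/mol. Beside it stands a barrier in electronic energy above the minimum at the reactant end of the path at B3LYP-D3(BJ)/def2-SVP in the gas phase that comes to 18.8 kcal/mol. The blind forecast of 31.0 kcal/mol for the barrier in electronic energy above the minimum at the reactant end of the path at B3LYP-D3(BJ)/def2-SVP in the gas phase was 12.2 kcal/mol too high.

B: Do O9-C4 and C4-C2 change together or one after the other?

A: O9-C4 reaches half of its change at 20% of the stretch of the path in which the bonds change, and C4-C2 reaches half of its change at 50% of that stretch. Looking at the saddle point, at the transition state, C4-C2 is less advanced than O9-C4. On the sequence, the blind forecast that C4-C2 would change before O9-C4 along the path does not hold: along the path O9-C4 changes before C4-C2. For the shape of the path, the forecast that the path would run in two stages does not hold: the path has a single stage.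

B: And O9-C4 and C4-C2 further along the stretch?

A: At 76% of the stretch of the path in which the bonds change the electronic energy at B3LYP-D3(BJ)/def2-SVP in the gas phase is 16.8 kcal/mol above the minimum at the reactant end of the path, with O9-C4 at 2.40 Å (bond order 0.08), C4-C2 at 2.35 Å (0.16). The point at 76% of that stretch is not the path's end: its energy stands 7.8 kcal/mol above the minimum at the product end of the path. The step has a 9.0 kcal/mol reaction energy in electronic energy between the minima at the two ends of the path at B3LYP-D3(BJ)/def2-SVP in the gas phase.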